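`CO[B:6](OC)[CH2:7]/[CH:3]=[CH:9]\C.FC[CH:2]=[O:5]`

The ring in which the bonds change has six atoms at the saddle point, B6, C7, C3, C9, C2 and O5, lying as a boat, and they come from the two molecules of this reaction: `CO[B:6](OC)[CH2:7]/[CH:3]=[CH:9]\C.FC[CH:2]=[O:5]>>CO[B:6](OC)[O:5][C@H:2](CF)[C@H:9](C)[CH:3]=[CH2:7]`. As drawn, from left to right, this step is an allylboration of an aldehyde. The boron compound is a dimethyl ester of a butenylboronic acid: B6 carries two methoxy groups and the methylene carbon C7, and C7 is joined to C3, which is double-bonded to C9. C9 bears a methyl group, drawn cis to C7 across the double bond. The aldehyde is fluoroacetaldehyde, whose carbonyl carbon C2 carries a hydrogen and a fluoromethyl group and is double-bonded to O5. Two bonds form: C9-C2 joins the alkene end to the carbonyl carbon, and B6-O5 joins boron to the carbonyl oxygen. C7-B6 breaks. C3-C7 rises to a double bond, while C9-C3 and O5-C2 each drop to a single bond. The product is a borate with three oxygens on B6 and a terminal vinyl group on C9, and both C2 and C9 are drawn as stereocentres. Both barriers count from the separated molecules, at B3LYP-D3(BJ)/def2-SVP in the gas phase, with geometries and harmonic frequencies of that level; in this class two molecules meet at the saddle point. The zero-point energy is the vibrational energy left at absolute zero; the saddle point's share less the starting point's is added to the electronic barrier. This step has an electronic barrier of 3.9 kcal/mol; with zero-point energy it stands at 6.2 kcal/mol: a correction of +2.3 kcal/mol. Over 56 counted steps of the class: a median correction of +1.9 kcal/mol, +1.4 kcal/mol to +2.4 kcal/mol for four in five; this step's correction lies inside that range. A margin of 0.5 kcal/mol around the electronic barrier plus 1.9 kcal/mol took in at least four in five of these steps: keep it for a further step. 3.9 kcal/mol plus 1.9 kcal/mol makes 5.8 kcal/mol; computed: 6.2 kcal/mol; the gap, 0.4 kcal/mol, lies inside the margin. This step's electronic barrier is better taken from ωB97M-V/def2-TZVP, which on the same geometries gives 11.6 kcal/mol.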